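`C/[C:9]([N:6]=[N+:2]=[N-:4])=[N:8]\c1ccc(Cl)cc1`

A: A methyl group sits on C9, which also carries the azide chain through N6, and the para-chlorophenyl group sits on N8. N4 is the terminal azide nitrogen. The step as drawn is `C/[C:9]([N:6]=[N+:2]=[N-:4])=[N:8]\c1ccc(Cl)cc1>>C[c:9]1[n:6][n:2][n:4][n:8]1-c1ccc(Cl)cc1`.

B: What has to happen?

A: N8-N4 forms. The product carries a five-membered ring.

A: As drawn, from left to right, this step is an azide-tetrazole ring closure.

B: What height would one expect from the structures alone?

A: The forecaster reasoned that the azide chain would have to rotate and bend on its way to the ring. It judged that this motion would carry the main activation cost. The aryl group was expected to make the N8 lone pair a little less nucleophilic and to raise the barrier slightly.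

B: And the driving force?

A: The forecaster argued that a new nitrogen-nitrogen bond would replace only pi character and that the tetrazole ring would bring extra stabilisation. It expected the azide's lost stabilisation to temper that gain, with a clearly downhill net result.

B: On what scale do we count?

A: What follows is electronic energy at ωB97M-V/def2-TZVP on geometries from B3LYP-D3(BJ)/def2-SVP in the gas phase wherever nothing else is named, with each barrier counted from the reactant at its lowest located minimum. The calculation gives a barrier in electronic energy above the reactant at its lowest located minimum at ωB97M-V/def2-TZVP//B3LYP-D3(BJ)/def2-SVP in the gas phase that comes to 15.1 kcal/mol. On the height of the saddle point, the blind forecast of 18.0 kcal/mol for the barrier in electronic energy above the reactant at its lowest located minimum at ωB97M-V/def2-TZVP//B3LYP-D3(BJ)/def2-SVP in the gas phase was 2.9 kcal/mol too high.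

B: Now the vibrations. What does zero-point energy do?

A: Going from electronic energy to electronic energy with zero-point energy at B3LYP-D3(BJ)/def2-SVP in the gas phase moves the barrier, counted from the reactant at its lowest located minimum, by 0.5 kcal/mol, which counts as about the same.

B: Enthalpy?

A: Here the climb comes out as a barrier in enthalpy above the reactant at its lowest located minimum at ωB97M-V/def2-TZVP//B3LYP-D3(BJ)/def2-SVP in the gas phase that comes to 14.1 kcal/mol.

B: Free energy?

A: The harmonic treatment yields a barrier in free energy (harmonic, 1 atm) above the reactant at its lowest located minimum at ωB97M-V/def2-TZVP//B3LYP-D3(BJ)/def2-SVP in the gas phase that comes to 15.3 kcal/mol.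

B: What is the treatment of low modes after Grimme?

A: Each vibration's entropy is placed between that of a harmonic oscillator and that of a free rotor, closer to the rotor the softer the vibration, while zero-point energy and enthalpy stay harmonic. With it the calculation reaches a barrier in free energy (low modes after Grimme, 1 atm) above the reactant at its lowest located minimum at ωB97M-V/def2-TZVP//B3LYP-D3(BJ)/def2-SVP in the gas phase that comes to 15.2 kcal/mol.

B: And the standard state?

A: The harmonic treatment there yields a barrier in free energy (harmonic, 1 M) above the reactant at its lowest located minimum at ωB97M-V/def2-TZVP//B3LYP-D3(BJ)/def2-SVP in the gas phase that comes to 15.3 kcal/mol. Going from electronic energy to free energy (low modes after Grimme, 1 M) at B3LYP-D3(BJ)/def2-SVP in the gas phase moves the barrier, counted from the reactant at its lowest located minimum, by 0.1 kcal/mol, which counts as about the same.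

B: From where else can the count start?

A: The minimum at the reactant end of the path is a starting point of its own, and from it the calculation has a barrier in electronic energy above the minimum at the reactant end of the path at ωB97M-V/def2-TZVP//B3LYP-D3(BJ)/def2-SVP in the gas phase that comes to 15.1 kcal/mol.

B: Where does the step lead?

A: The path ends with a -17.5 kcal/mol reaction energy in electronic energy between the minima at the two ends of the path at ωB97M-V/def2-TZVP//B3LYP-D3(BJ)/def2-SVP in the gas phase. The relaxed molecules show a -17.5 kcal/mol reaction energy in electronic energy between the separate, relaxed molecules of the two sides at ωB97M-V/def2-TZVP//B3LYP-D3(BJ)/def2-SVP in the gas phase. The geometry method gives a -11.3 kcal/mol reaction energy in electronic energy between the minima at the two ends of the path at B3LYP-D3(BJ)/def2-SVP in the gas phase. The blind forecast of -22.0 kcal/mol for the reaction energy in electronic energy between the separate, relaxed molecules of the two sides at ωB97M-V/def2-TZVP//B3LYP-D3(BJ)/def2-SVP in the gas phase was 4.5 kcal/mol too low.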